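At the reactant end of the path stand two separate open-chain molecules, and the step as drawn joins them: `C[C:8]#[N+:6][CH2-:9].C[C:1]#[C:4]C=O>>C[C:8]1=[N:6][CH2:9][C:1](C)=[C:4]1C=O`. The step drawn here, read from left to right, is a 1,3-dipolar cycloaddition of a nitrile ylide to an alkyne. In the molecule on the left of the plus sign, C8 carries a methyl group and a triple bond to N6; N6 bears the formal positive charge and is joined to C9, a methylene end with the formal negative charge. In its partner, a triple bond joins C1, which carries a methyl group, to C4, which carries the aldehyde group. The molecule on the right of the arrow holds a five-membered ring with one nitrogen atom and no formal charges. The ring atoms are, in order, C8, N6, C9, C1 and C4. Each new bond joins one end of the first molecule to one end of the second. Two bonds form: C8-C4 links the methyl-bearing carbon of the first molecule to the aldehyde-bearing carbon of the second, and C9-C1 links the methylene end to the methyl-bearing carbon of the second. C4-C1 and C8-N6 are each drawn triple on the left and double on the right. The methyl groups and the aldehyde group stay on C8, C1 and C4.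

Energies and bond orders enter from here on. What follows is electronic energy at B3LYP-D3(BJ)/def2-SVP in the gas phase, with each barrier counted from the complex of the two partners, wherever nothing else is named. Charges are IAO charges and bond orders are Wiberg bond orders in the IAO basis. The pairs to look at are C8 with C4 and C9 with C1. Once 2% of the stretch of the path in which the bonds change lies behind, the electronic energy at B3LYP-D3(BJ)/def2-SVP in the gas phase has come to 3.5 kcal/mol above the complex of the two partners; C8-C4 measures 2.73 Å (bond order 0.04), C9-C1 measures 2.71 Å (0.10). Where does the transition state lie? 21% of the stretch of the path in which the bonds change lies before the transition state. The climb to it comes out as a 5.6 kcal/mol barrier above the complex of the two partners, in electronic energy at B3LYP-D3(BJ)/def2-SVP in the gas phase. Beside it stands a 6.7 kcal/mol barrier above the complex of the two partners, in electronic energy at ωB97M-V/def2-TZVP//B3LYP-D3(BJ)/def2-SVP in the gas phase. How far have the bond changes come there? Judged by how far the bond changes have come at the transition state, 16% on average (under 40% early, over 60% late), the transition state is early; the per cent of the stretch says where it lies on the way, which is another measure.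

Do C8-C4 and C9-C1 change together or one after the other? Along the path C8-C4 lags behind C9-C1. In the same stretch, C9-C1 has made half of its change by 37% of the stretch of the path in which the bonds change, and C8-C4 has made half of its change by 68% of that stretch. Along the path the bonds change in one stage. The same pairs, C8 with C4 and C9 with C1, come up once more. Once 75% of the stretch of the path in which the bonds change lies behind, the electronic energy at B3LYP-D3(BJ)/def2-SVP in the gas phase has come to 32.8 kcal/mol below the complex of the two partners; C8-C4 measures 2.04 Å (bond order 0.62), C9-C1 measures 1.55 Å (0.94). The point at 75% of that stretch is not the path's end: its energy stands 56.6 kcal/mol above the minimum at the product end of the path. The path as a whole carries a reaction energy of -89.4 kcal/mol between the minima at the two ends of the path, in electronic energy at B3LYP-D3(BJ)/def2-SVP in the gas phase.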